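What does swapping a hydrogen on the diazo carbon for an acetyl group do to this ring closure?

Good question, and we can begin with the drawing alone. The acetyl member is `CC(=O)[CH:1]=[N+:6]=[N-:7].CC(C)[C:8]#[CH:3]>>CC(=O)[C@H:1]1[N:6]=[N:7][C:8](C(C)C)=[CH:3]1`, made from `CC(=O)C=[N+]=[N-]` and the alkyne `C#CC(C)C`. The hydrogen member is `[CH2:1]=[N+:6]=[N-:7].CC(C)[C:8]#[CH:3]>>CC(C)[C:8]1=[CH:3][CH2:1][N:6]=[N:7]1`, with `[CH2:1]=[N+:6]=[N-:7]` as the diazo compound. Look at C1, the diazo carbon: it bears the acetyl group in one member and a hydrogen in that place in the other. Nothing else differs. On the alkyne, C3 is the terminal carbon and C8 bears the isopropyl group. Two bonds form: C1-C3 and N7-C8. So the change sits directly on an atom that gains a bond, and a ring of five atoms closes.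

Before any number, let us ask what one would expect from these structures. The forecaster reasoned that the alkyne would offer no electron deficiency to compensate. It expected the carbonyl on C1 to pull electron density out of the diazo partner and to stabilize the reactant. The forecaster argued that the frontier orbital gap would widen. It expected the hydrogen member to have the lower barrier and guessed how large the gap between the two would be.

Here the level is ωB97M-V/def2-TZVP//B3LYP-D3(BJ)/def2-SVP in the gas phase, energies are told in electronic energy and a barrier is measured from the separated molecules, save where something else is named. The blind forecast that the hydrogen member would have the lower barrier holds: the barrier in electronic energy above the separated molecules at ωB97M-V/def2-TZVP//B3LYP-D3(BJ)/def2-SVP in the gas phase for the acetyl member, 18.0 kcal/mol, is higher than that for the hydrogen member, 16.9 kcal/mol. As to the size of the gap, the blind forecast of 4.0 kcal/mol for the gap by which the hydrogen member would lie below the other, both barriers taken in electronic energy above the separated molecules at ωB97M-V/def2-TZVP//B3LYP-D3(BJ)/def2-SVP in the gas phase, came out 2.9 kcal/mol too large. From one member to the other, the barrier in electronic energy above the separated molecules at ωB97M-V/def2-TZVP//B3LYP-D3(BJ)/def2-SVP in the gas phase of the acetyl member lies 1.1 kcal/mol above that of the hydrogen member.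

Now let us look at each transition state in turn. Charges are IAO charges and bond orders are Wiberg bond orders in the IAO basis, at B3LYP-D3(BJ)/def2-SVP. The transition state is early in both members. In both members the reacting atoms form a ring of five atoms at the transition state, and in the acetyl member the carbonyl group on C1 is s-trans.

Start with the atom that carries the change: the charge on C1 at the transition state of the acetyl member, -0.16 e, is more positive than that at the transition state of the hydrogen member, -0.29 e. The other forming bond is N7-C8. Here the calculation has N7 with a charge of -0.09 e at the transition state of the acetyl member, beside N7 with a charge of -0.11 e at the transition state of the hydrogen member. The two members are about the same in the mean share of their change in bond order that the two forming bonds have made, the charge on C3 and the charge on C8, all at the transition state. Turn then to how evenly the bonds change: the synchronicity at the transition state of the acetyl member, 0.90, is larger than that at the transition state of the hydrogen member, 0.83.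

Where the step ends, the reaction energy in electronic energy between the separate, relaxed molecules of the two sides at ωB97M-V/def2-TZVP//B3LYP-D3(BJ)/def2-SVP in the gas phase for the hydrogen member, -57.9 kcal/mol, is lower than that for the acetyl member, -50.1 kcal/mol. The two barriers also have a second reading, where the barrier in electronic energy above the separated molecules at B3LYP-D3(BJ)/def2-SVP in the gas phase for the hydrogen member, 13.4 kcal/mol, and that for the acetyl member, 14.4 kcal/mol, are about the same.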